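Groups, straight off the drawing: `[CH:7]#[N+:8][NH-:4].COC[C:5]1=[CH:9]CCCC1>>COC[C@:5]12CCCC[C@H:9]1[NH:4][N:8]=[CH:7]2`. On the three-atom chain, C7 carries one hydrogen and a triple bond to N8, N8 holds the formal plus charge, and N4 holds the formal minus charge and one hydrogen. The alkene double bond sits in a six-membered ring. C5 has no hydrogen: it carries the methoxymethyl group and a ring methylene besides C9. C9 carries one hydrogen and a ring methylene. The methoxymethyl group takes no part in the bond changes as drawn.

Read across, C7 goes to C5 and N4 goes to C9, so two bonds form: C7-C5 and N4-C9. The ring that closes runs C5, C7, N8, N4, C9 and back to C5. C5 ends up bonded to four carbons, and C9 ends up bonded to N4. C5-C9 drops to a single bond. C7-N8 is drawn triple on the left and double on the right. N8-N4 is drawn single on both sides, and the formal charges are gone on the right. N4 keeps its hydrogen and C7 keeps its hydrogen. The old ring stays, now fused to the new ring along C5-C9.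

The step drawn here, read from left to right, is a 1,3-dipolar cycloaddition of a nitrile imine to an alkene.

Open for now: how high the barrier is, where the transition state lies, and how far the two forming bonds have come there.

Unless something else is named, an energy here is an electronic energy at B3LYP-D3(BJ)/def2-SVP in the gas phase and a barrier is counted from the complex of the two partners. Bond orders are Wiberg bond orders in the IAO basis.

The atoms to watch along the path are C7 and C5, and N4 and C9. 2% into the stretch of the path in which the bonds change, the electronic energy at B3LYP-D3(BJ)/def2-SVP in the gas phase stands at 6.5 kcal/mol above the complex of the two partners; C7-C5 is 2.60 Å long (bond order 0.06), N4-C9 is 2.74 Å long (0.05). The path has a single stage.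

How high is the barrier? The calculation gives a barrier that comes to 11.8 kcal/mol above the complex of the two partners, in electronic energy at B3LYP-D3(BJ)/def2-SVP in the gas phase. Beside it stands a barrier that comes to 14.3 kcal/mol above the complex of the two partners, in electronic energy at ωB97M-V/def2-TZVP//B3LYP-D3(BJ)/def2-SVP in the gas phase.

Where does the transition state lie? 32% of the stretch of the path in which the bonds change lies before the transition state. How far have the forming bonds come at the transition state? At the transition state the two forming bonds stand, on average, at 27% of their change in bond order; under 40% counts as early and over 60% as late, so it is early; the per cent of the stretch measures something else, the place on the way.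

How long are C7-C5 and N4-C9 at the end of the stretch? 100% into the stretch of the path in which the bonds change, the electronic energy at B3LYP-D3(BJ)/def2-SVP in the gas phase stands at 37.1 kcal/mol below the complex of the two partners; C7-C5 is 1.54 Å long (bond order 0.96), N4-C9 is 1.71 Å long (0.88). The path goes on beyond the point at 100% of that stretch: the energy there is still 12.0 kcal/mol above the minimum at the product end of the path. The step carries a reaction energy of -49.1 kcal/mol between the minima at the two ends of the path, in electronic energy at B3LYP-D3(BJ)/def2-SVP in the gas phase.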